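Both paths begin from a four-membered ring that holds a carbon-oxygen double bond, and both open that ring along the same line. The two reactions are drawn as `C[C@@H:4]1[C:2](=O)[CH:6]=[C:1]1C1CCC1>>C/[CH:4]=[C:1](/C1CCC1)[CH:6]=[C:2]=O` for the Z-alkene and `C[C@H:4]1[C:2](=O)[CH:6]=[C:1]1C1CCC1>>C/[CH:4]=[C:1](\C1CCC1)[CH:6]=[C:2]=O` for the E-alkene. In each ring, C2 carries the oxygen, C4 carries the methyl group and one hydrogen, C1 carries the cyclobutyl group, and C6 is the ring carbon between C1 and C2. The cyclobutyl group is a second ring, and it stays intact in both products. As drawn, the reactants `C[C@@H:4]1[C:2](=O)[CH:6]=[C:1]1C1CCC1` and `C[C@H:4]1[C:2](=O)[CH:6]=[C:1]1C1CCC1` carry opposite configurations at C4. They are mirror images, and the hand drawn is arbitrary: either enantiomer can take either path.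

The bond changes are common to the two paths. C2-C4 breaks, C1-C4 rises to a double bond, C2-C6 rises to a double bond, and C6-C1 drops to a single bond. C4 ends as an alkene carbon holding the methyl group, C1 as its partner holding the cyclobutyl group and C6, and C2 as the ketene carbon that keeps its oxygen. The fork therefore lies in no bond at all, but in the name of the new alkene at C1-C4: `C/C=C(\C=C=O)C1CCC1` on one path and `C/C=C(/C=C=O)C1CCC1` on the other.

Charges are IAO charges and bond orders are Wiberg bond orders in the IAO basis, at B3LYP-D3(BJ)/def2-SVP. With the bonds settled, the open matters are these. Where along each path does the saddle point stand? How high is each barrier? Do the two saddle points differ in the charges at the ends of the breaking bond? And what energy does each open chain have relative to its ring?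

On the first matter, the optimised structures give a plain answer: the transition state is central in both paths. For the energies that come next, the level here is ωB97M-V/def2-TZVP//B3LYP-D3(BJ)/def2-SVP in the gas phase and the kind of energy electronic energy, save where another is named; a barrier is measured from the reactant at its lowest located minimum. Turning to the heights of the two saddle points, the calculation finds that from the E-alkene path to the Z-alkene path the barrier in electronic energy above the reactant at its lowest located minimum at ωB97M-V/def2-TZVP//B3LYP-D3(BJ)/def2-SVP in the gas phase goes up by 3.7 kcal/mol, from 28.8 kcal/mol to 32.5 kcal/mol. On this comparison, the E-alkene path is favoured over the Z-alkene path, of the paths computed.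

What of the atoms whose bond is being cut, C2 and C4, at the saddle points? In the computed charges, the two paths are about the same in the charge on C2 and the charge on C4, all at the transition state.

The open chains come next, each set against its ring: the reaction energy in electronic energy between the reactant and the product, each at its lowest located minimum at ωB97M-V/def2-TZVP//B3LYP-D3(BJ)/def2-SVP in the gas phase on the Z-alkene path, 1.4 kcal/mol, is lower than that on the E-alkene path, 3.1 kcal/mol.

A second pair of barriers stands beside the first for the same two saddle points: the barrier in electronic energy above the reactant at its lowest located minimum at B3LYP-D3(BJ)/def2-SVP in the gas phase on the Z-alkene path, 29.5 kcal/mol, is higher than that on the E-alkene path, 25.8 kcal/mol.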